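`O=C1CC[N+:5](=[CH2:2])[N-:7]1.Fc1c(F)c(F)c([C:4]#[CH:6])c(F)c1F>>O=C1CC[N:5]2[CH2:2][CH:6]=[C:4](c3c(F)c(F)c(F)c(F)c3F)[N:7]12`

`O=C1CC[N+:5](=[CH2:2])[N-:7]1.Clc1cccc([C:4]#[CH:6])c1>>O=C1CC[N:5]2[CH2:2][CH:6]=[C:4](c3cccc(Cl)c3)[N:7]12`

Each of the two reactions drawn here, read from left to right, is a 1,3-dipolar cycloaddition of an azomethine imine to an alkyne.

The one change between the two drawings is the aryl group on the alkyne carbon C4. The pentafluorophenyl member carries a benzene ring with fluorine on all five free positions, and the 3-chlorophenyl member carries a benzene ring with a single chlorine, meta to the point of attachment. That group sits directly on C4, an atom that takes on a new bond in the reaction. The other alkyne carbon, C6, is the terminal one and bears a hydrogen.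

The azomethine imine is the same in both reactions. It is a five-membered ring holding two neighbouring nitrogens, two methylene groups and a carbonyl group. Its positively charged nitrogen, N5, holds the outside methylene carbon C2 through a double bond. Its negatively charged nitrogen, N7, is bonded to the carbonyl carbon.

Two bonds form in both members: C2-C6 joins the outside methylene carbon to the terminal alkyne carbon, and N7-C4 joins the negatively charged nitrogen to the aryl-bearing carbon. No bond breaks as drawn. C2-N5 drops to a single bond, and C6-C4 drops to a double bond. The formal charges on the two nitrogens are gone in the products.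

Each product is a neutral bicycle, two five-membered rings sharing a nitrogen-nitrogen bond. The new ring runs through N5, C2, C6, C4 and N7, with the aryl group on C4.

Gaps of 1.0 kcal/mol or less are left uncalled; both members' barriers are counted from the separated molecules; the geometries come from B3LYP-D3(BJ)/def2-SVP for both levels; the numbers compared are electronic energies in the gas phase.

At M06-2X/def2-TZVP one finds a barrier of 5.9 kcal/mol for the pentafluorophenyl member and of 9.9 kcal/mol for the 3-chlorophenyl member; the pentafluorophenyl member's is the lower by 4.0 kcal/mol.

For the pentafluorophenyl member the barrier at ωB97M-V/def2-TZVP is 4.8 kcal/mol, for the 3-chlorophenyl member it is 8.8 kcal/mol: the pentafluorophenyl member has the lower barrier, by 4.0 kcal/mol.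

From M06-2X/def2-TZVP to ωB97M-V/def2-TZVP the pentafluorophenyl member's barrier moves by -1.1 kcal/mol and the 3-chlorophenyl member's by -1.1 kcal/mol; the gap, the 3-chlorophenyl member's barrier less the pentafluorophenyl member's, stays at +4.0 kcal/mol: unchanged to the tenth.

Across 259 counted pairs of 252 reactions in this class, barriers move by 1.0 kcal/mol in the median, gaps by 0.2 kcal/mol, each taken without its sign; in eight of ten pairs the gap moves by 0.4 kcal/mol at most; 197 of the pairs have a gap that is called at M06-2X/def2-TZVP: at ωB97M-V/def2-TZVP the order is kept in 196 of these, turned round in none and too close to call in 1; this pair is among those counted.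

As for a further pair of this class, carry the gap over from M06-2X/def2-TZVP to ωB97M-V/def2-TZVP unchanged and allow 0.4 kcal/mol, which covers eight cases of ten; against a gap's 0.2 kcal/mol, a barrier's own median move is 1.0 kcal/mol: twice as much or more; how true either level is lies outside these numbers.

This pair's gap moves by 0.0 kcal/mol, within the allowance of 0.4 kcal/mol; the pentafluorophenyl member has the lower barrier at M06-2X/def2-TZVP and at ωB97M-V/def2-TZVP alike: the order holds.

How often such an estimate holds was counted on some computed cases of the class; for further cases it may hold less often.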